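The reaction as drawn, `C/[CH:5]=[C:7](\[OH:1])[CH:4]=O>>[H]/[O+:1]=[C-:7]/[CH:5](C)[CH:4]=O`, starts from an open chain of four carbons in which a hydroxyl group and a formyl group share one alkene carbon, while a methyl group and a hydrogen sit on the other. What changes in this step is this: a carbon-carbon bond forms, a carbon-carbon bond breaks, a carbon-oxygen single bond becomes a double bond and a carbon-carbon double bond becomes a single bond; the class of this step holds steps that start from one molecule, taken from a public data set and computed anew, that share one pattern of such changes with it. Membership goes by the changing bonds and by which of them share an atom, not by what else the molecule bears; the largest member has 10 non-hydrogen atoms.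

The reactant is an enol that is also an aldehyde. C7 bears the hydroxyl oxygen O1, is double-bonded to C5 and is single-bonded to the aldehyde carbon C4. C5 carries the methyl group and one hydrogen, and C4 carries one hydrogen and the carbonyl oxygen. C7-C4 breaks and C4-C5 forms: the formyl group, attached to C7 in the reactant, is attached to C5 in the product. C7-C5 drops to a single bond and C7-O1 rises to a double bond. At the saddle point the reacting atoms C4, C5 and C7 form a three-membered ring, with O1 outside it. In the product C5 is a saturated carbon bearing the methyl group, a hydrogen, the formyl group and C7. C7 has two neighbours, O1 and C5, and a formal negative charge, and O1 bears a hydrogen and a formal positive charge.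

One level throughout, B3LYP-D3(BJ)/def2-SVP, gas phase, geometries and harmonic frequencies included; in this class one molecule passes through the saddle point; each barrier is taken from the minimum at the reactant end of the path. Vibrations keep half a quantum each even at absolute zero: the zero-point energy; its change on the way to the saddle point goes into the barrier. This step's barrier is 66.1 kcal/mol in electronic energy and 64.7 kcal/mol with zero-point energy: a correction of -1.4 kcal/mol. Over 65 counted steps of the class: a median correction of -1.9 kcal/mol, -2.5 kcal/mol to -1.4 kcal/mol for four in five; this step's correction lies at the upper end of that range. A margin of 0.6 kcal/mol around the electronic barrier less 1.9 kcal/mol took in at least four in five of these steps: keep it for a further step. On this step the rule predicts 64.2 kcal/mol, the calculation finds 64.7 kcal/mol, 0.5 kcal/mol away, inside the margin.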